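Note to self, reading `COc1ccc(CC[S@@H+:5][SiH2-:1])cc1>>COc1ccc(CC[S:5][SiH3:1])cc1` from the reacting atoms outward: S5 is a three-bonded sulfur with a formal plus charge, carrying H5, Si1 and a two-carbon chain, while Si1 has a formal minus charge and two hydrogens besides its bond to S5.

The step drawn here, read from left to right, is a shift of a hydrogen from sulfur to silicon in the Lewis adduct of a silylene with a single thiol molecule, the second half of the insertion into the S-H bond, computed in the gas phase.

The chain runs from S5 through two methylene groups to a benzene ring, and that ring bears a methoxy group para to the chain. The formal charges on the left sit on neighbouring atoms, inside one molecule that is neutral overall. The labelled reactant also draws S5 as a stereocentre.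

On the right stands an uncharged thioether: S5 has two bonds, one to the chain carbon and one to Si1, and Si1 belongs to a silyl group with three hydrogens, H5 among them. The new bond is Si1-H5, and S5-H5 is gone: H5 passes from S5 to Si1. S5 has lost its formal plus charge, Si1 its formal minus charge. With two substituents, S5 is drawn with no stereocentre on the product side.

Reaction energies are differences between the reactant and the product, each at its lowest located minimum; the comparison is of electronic energies in the gas phase; one set of geometries, optimised at B3LYP-D3(BJ)/def2-SVP, serves both levels.

This step's reaction energy reads -41.9 kcal/mol at B3LYP-D3(BJ)/def2-SVP and -43.5 kcal/mol at ωB97M-V/def2-TZVP: a shift of -1.6 kcal/mol.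

For this class (141 counted steps), the median shift is -1.7 kcal/mol, with eight of ten between -2.5 kcal/mol and -0.9 kcal/mol; this step is among those counted and lies inside that span.

On a further step of the class, the class's rule gives that step's reaction energy at ωB97M-V/def2-TZVP as the one at B3LYP-D3(BJ)/def2-SVP less 1.7 kcal/mol, allowing 0.8 kcal/mol (how far that span reaches from its median); it is the shift's spread that the margin measures: how near either level comes to the true value is another matter.

Applied to this step, the rule turns -41.9 kcal/mol into -43.6 kcal/mol (less 1.7 kcal/mol); the calculation at ωB97M-V/def2-TZVP has -43.5 kcal/mol, a gap of 0.1 kcal/mol, inside the margin; if the 1.7 kcal/mol is left out, the gap comes to 1.6 kcal/mol.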